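Bonds to track in `C1CC1[CH2:5][CH2:7][O:9][CH:6]=[O:1]>>[OH:1][CH:6]=[O:9].C1CC1[CH:5]=[CH2:7]`: H5-O1 forms, H5-C5 breaks, C7-O9 breaks. Reading the labels: C5 carries the three-membered ring and H5, C7 is the methylene joining C5 to O9, and O9 is bound to the formyl carbon C6, whose carbonyl oxygen is O1. As drawn, C5-C7 rises to a double bond, O9-C6 rises to a double bond, and C6-O1 drops to a single bond. The two fragments are `O=CO` and `C=CC1CC1`. At the transition state the reacting atoms form a ring of six atoms.

The step drawn here, read from left to right, is an ester pyrolysis (syn elimination of an acid from a carboxylic or carbonic ester).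

Open for now: how high is this saddle point, and what exactly do I mean when I write down "the barrier" for it? Which kind of energy, and which level?

What follows is electronic energy at ωB97M-V/def2-TZVP on geometries from B3LYP-D3(BJ)/def2-SVP in the gas phase wherever nothing else is named, with each barrier counted from the reactant at its lowest located minimum. My starting number is a 54.2 kcal/mol barrier in electronic energy above the reactant at its lowest located minimum at ωB97M-V/def2-TZVP//B3LYP-D3(BJ)/def2-SVP in the gas phase.

Now the kinds of energy, one at a time. With zero-point energy, the calculation has a 49.2 kcal/mol barrier in electronic energy with zero-point energy above the reactant at its lowest located minimum at ωB97M-V/def2-TZVP//B3LYP-D3(BJ)/def2-SVP in the gas phase. Enthalpy comes out as a 49.3 kcal/mol barrier in enthalpy above the reactant at its lowest located minimum at ωB97M-V/def2-TZVP//B3LYP-D3(BJ)/def2-SVP in the gas phase. Free energy is the next stop, with a 48.8 kcal/mol barrier in free energy (harmonic, 1 atm) above the reactant at its lowest located minimum at ωB97M-V/def2-TZVP//B3LYP-D3(BJ)/def2-SVP in the gas phase. Checked at the geometry's own level, going from electronic energy to free energy (harmonic, 1 atm) at B3LYP-D3(BJ)/def2-SVP in the gas phase lowers the barrier, counted from the reactant at its lowest located minimum, by 5.4 kcal/mol. The low modes come next, and treating them after Grimme gives a 48.9 kcal/mol barrier in free energy (low modes after Grimme, 1 atm) above the reactant at its lowest located minimum at ωB97M-V/def2-TZVP//B3LYP-D3(BJ)/def2-SVP in the gas phase.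

The standard state of a free energy is the reference pressure or concentration at which each species is counted, and for dissolved species that reference is a fixed concentration. Switching the reference gives a 48.8 kcal/mol barrier in free energy (harmonic, 1 M) above the reactant at its lowest located minimum at ωB97M-V/def2-TZVP//B3LYP-D3(BJ)/def2-SVP in the gas phase. Its counterpart with the Grimme treatment is a 48.9 kcal/mol barrier in free energy (low modes after Grimme, 1 M) above the reactant at its lowest located minimum at ωB97M-V/def2-TZVP//B3LYP-D3(BJ)/def2-SVP in the gas phase.

Next question: what do other levels make of the same geometries? Keeping the structures of the saddle point and of the minima on both sides as B3LYP-D3(BJ)/def2-SVP gave them, the barrier in electronic energy above the reactant at its lowest located minimum in the gas phase is 50.3 kcal/mol at B3LYP-D3(BJ)/def2-SVP, 51.2 kcal/mol at PBE0-D3(BJ)/def2-TZVP, 55.2 kcal/mol at ωB97X-D/def2-SVP and 54.2 kcal/mol at ωB97M-V/def2-TZVP. One shift to note against the geometry's own level: in electronic energy in the gas phase, the change from B3LYP-D3(BJ)/def2-SVP to PBE0-D3(BJ)/def2-TZVP//B3LYP-D3(BJ)/def2-SVP moves the barrier, counted from the reactant at its lowest located minimum, by 0.9 kcal/mol, which counts as about the same. The other one to note: in electronic energy in the gas phase, the change from B3LYP-D3(BJ)/def2-SVP to ωB97X-D/def2-SVP//B3LYP-D3(BJ)/def2-SVP raises the barrier, counted from the reactant at its lowest located minimum, by 4.9 kcal/mol.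

Last, where the step leads. The step ends with a reaction energy of 10.0 kcal/mol in electronic energy between the minima at the two ends of the path at ωB97M-V/def2-TZVP//B3LYP-D3(BJ)/def2-SVP in the gas phase. The geometry's own level has a reaction energy of 10.0 kcal/mol in electronic energy between the minima at the two ends of the path at B3LYP-D3(BJ)/def2-SVP in the gas phase.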